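What can be said before any energy is on the table? Take the step as drawn, `CN(C)[C:2]([O:9][C@@H:7](C(=O)C(F)(F)F)[CH:5]=[CH2:3])=[CH2:4]>>CN(C)[C:2](=[O:9])[CH2:4][CH2:3]/[CH:5]=[CH:7]/C(=O)C(F)(F)F`. On the left, C2 bears a dimethylamino group and is double-bonded to the methylene end C4, and O9 joins C2 to C7. C7 bears a carbonyl group that carries a trifluoromethyl group. Next to C7 stands C5, double-bonded to the methylene end C3.

Which bonds have to change? C4-C3 forms and O9-C7 breaks. C2-O9 rises to a double bond, and so does C7-C5. C4-C2 drops to a single bond, and so does C5-C3. On the right, C2 is the carbon of a dimethylamide group.

The step drawn here, read from left to right, is a Claisen-type [3,3]-sigmatropic rearrangement of an allyl vinyl or allyl aryl ether, sulfide or amine.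

Where does the geometry come from? The saddle point and the minima on both sides were optimised at B3LYP-D3(BJ)/def2-SVP. At that saddle point the reacting atoms form a ring of six atoms, in a chair. Every other level named here is a single point on those geometries.

Three things remain open. How high is the barrier? How far does the number differ from one level to another? What energy separates the two ends of the step?

The level is B3LYP-D3(BJ)/def2-SVP in the gas phase, the energies are given in electronic energy and a barrier is counted from the reactant at its lowest located minimum, unless something else is named.

Which level has to be checked next? One keeps the basis set of the geometry's level and changes the functional. From B3LYP-D3(BJ)/def2-SVP to PBE0-D3(BJ)/def2-SVP//B3LYP-D3(BJ)/def2-SVP the barrier, counted from the reactant at its lowest located minimum, rises by 2.5 kcal/mol; both barriers are in electronic energy in the gas phase. The remaining level changes functional and basis set at once. From B3LYP-D3(BJ)/def2-SVP to ωB97M-V/def2-TZVP//B3LYP-D3(BJ)/def2-SVP the barrier, counted from the reactant at its lowest located minimum, rises by 4.6 kcal/mol; both barriers are in electronic energy in the gas phase.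

What, then, are the barriers themselves? The calculation starts from a barrier of 17.3 kcal/mol at B3LYP-D3(BJ)/def2-SVP in the gas phase, in electronic energy, above the reactant at its lowest located minimum. The single point with the changed functional yields a barrier of 19.8 kcal/mol at PBE0-D3(BJ)/def2-SVP//B3LYP-D3(BJ)/def2-SVP in the gas phase, in electronic energy, above the reactant at its lowest located minimum. The remaining single point yields a barrier of 21.9 kcal/mol at ωB97M-V/def2-TZVP//B3LYP-D3(BJ)/def2-SVP in the gas phase, in electronic energy, above the reactant at its lowest located minimum.

That leaves the two ends of the step, and a sceptic asks for each level again. The optimised structures give a -39.3 kcal/mol reaction energy at B3LYP-D3(BJ)/def2-SVP in the gas phase, in electronic energy, between the reactant and the product, each at its lowest located minimum. Next stands a -41.9 kcal/mol reaction energy at PBE0-D3(BJ)/def2-SVP//B3LYP-D3(BJ)/def2-SVP in the gas phase, in electronic energy, between the reactant and the product, each at its lowest located minimum. The remaining single point brings a -40.3 kcal/mol reaction energy at ωB97M-V/def2-TZVP//B3LYP-D3(BJ)/def2-SVP in the gas phase, in electronic energy, between the reactant and the product, each at its lowest located minimum.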